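`COC[C:9]([C-:4](S(C)(=O)=O)[N+:2](C)=[CH2:8])=[O:7]`

Start with the carbon in the middle. C4 carries the negative charge as drawn, and it holds a methylsulfonyl group, the acyl carbon C9 and the nitrogen N2. N2 carries the positive charge and a methyl group, and it is double-bonded to the methylene end, C8. C9 holds the carbonyl oxygen O7 and a methoxymethyl group. The drawing is `COC[C:9]([C-:4](S(C)(=O)=O)[N+:2](C)=[CH2:8])=[O:7]>>COC[C:9]1=[C:4](S(C)(=O)=O)[N:2](C)[CH2:8][O:7]1`. The step drawn here, read from left to right, is a ring closure of an acyl azomethine ylide to a 4-oxazoline.

One new bond appears in the drawing: C8-O7 forms, and that closes a five-membered ring of O7, C9, C4, N2 and C8. C4-C9 rises to a double bond. N2-C8 drops to a single bond, and so does C9-O7. The product carries no formal charges. How high is the barrier to this closure, and what number does each level of theory put on it? And how far below the reactant does each level place the product?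

The saddle point and the minima on both sides were optimised at B3LYP-D3(BJ)/def2-SVP, and every other level here is a single point on those geometries. Unless something else is named, an energy here is an electronic energy at B3LYP-D3(BJ)/def2-SVP in the gas phase and a barrier is counted from the reactant at its lowest located minimum. On that footing the closure has a barrier of 4.2 kcal/mol above the reactant at its lowest located minimum, in electronic energy at B3LYP-D3(BJ)/def2-SVP in the gas phase. The first single point yields a barrier of 4.0 kcal/mol above the reactant at its lowest located minimum, in electronic energy at B3LYP/def2-SVP//B3LYP-D3(BJ)/def2-SVP in the gas phase. The second returns a barrier of 2.7 kcal/mol above the reactant at its lowest located minimum, in electronic energy at B3LYP-D3(BJ)/6-31G(d)//B3LYP-D3(BJ)/def2-SVP in the gas phase. The third returns a barrier of 3.9 kcal/mol above the reactant at its lowest located minimum, in electronic energy at M06-2X/6-31G(d)//B3LYP-D3(BJ)/def2-SVP in the gas phase. The fourth returns a barrier of 4.3 kcal/mol above the reactant at its lowest located minimum, in electronic energy at M06-2X/def2-TZVP//B3LYP-D3(BJ)/def2-SVP in the gas phase.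

Now the product. The ring closure has a reaction energy that comes to -8.2 kcal/mol between the reactant and the product, each at its lowest located minimum, in electronic energy at B3LYP-D3(BJ)/def2-SVP in the gas phase. The first two single points yield a reaction energy that comes to -9.1 kcal/mol between the reactant and the product, each at its lowest located minimum, in electronic energy at B3LYP/def2-SVP//B3LYP-D3(BJ)/def2-SVP in the gas phase and a reaction energy that comes to -9.5 kcal/mol between the reactant and the product, each at its lowest located minimum, in electronic energy at B3LYP-D3(BJ)/6-31G(d)//B3LYP-D3(BJ)/def2-SVP in the gas phase. The other two yield a reaction energy that comes to -14.1 kcal/mol between the reactant and the product, each at its lowest located minimum, in electronic energy at M06-2X/6-31G(d)//B3LYP-D3(BJ)/def2-SVP in the gas phase and a reaction energy that comes to -12.9 kcal/mol between the reactant and the product, each at its lowest located minimum, in electronic energy at M06-2X/def2-TZVP//B3LYP-D3(BJ)/def2-SVP in the gas phase.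

Set each barrier against the reference, one level at a time. With B3LYP-D3(BJ)/def2-SVP as the reference, B3LYP/def2-SVP//B3LYP-D3(BJ)/def2-SVP moves the barrier, counted from the reactant at its lowest located minimum, by no more than 0.2 kcal/mol, in electronic energy in the gas phase: the two values count as about the same. Next in line, with B3LYP-D3(BJ)/def2-SVP as the reference, B3LYP-D3(BJ)/6-31G(d)//B3LYP-D3(BJ)/def2-SVP gives a barrier, counted from the reactant at its lowest located minimum, that is 1.5 kcal/mol lower, in electronic energy in the gas phase. For the third single point, with B3LYP-D3(BJ)/def2-SVP as the reference, M06-2X/6-31G(d)//B3LYP-D3(BJ)/def2-SVP moves the barrier, counted from the reactant at its lowest located minimum, by no more than 0.3 kcal/mol, in electronic energy in the gas phase: the two values count as about the same. And for the fourth, with B3LYP-D3(BJ)/def2-SVP as the reference, M06-2X/def2-TZVP//B3LYP-D3(BJ)/def2-SVP moves the barrier, counted from the reactant at its lowest located minimum, by no more than 0.1 kcal/mol, in electronic energy in the gas phase: the two values count as about the same.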